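Bonds to make and break, read off the drawing: `CO[CH2:9][C@H:4](C)[O:3][C:6](SC)=[S:7]>>CO/[CH:9]=[CH:4]/C.CS[C:6](=[O:3])[SH:7]`. As drawn, from left to right, this step is a Chugaev elimination. The left side is one molecule, `CO[CH2:9][C@H:4](C)[O:3][C:6](=[S:7])SC`, a xanthate ester of a secondary alcohol. Its oxygen O3 links C4 to the thiocarbonyl carbon C6, and C6 carries S7 through a double bond. C4 is a stereocentre and bears a methyl group. Its neighbour C9 is a methylene carbon with a methoxy group on it, and H9 is one of the two hydrogens there. The right side is two molecules. One is `C/[CH:4]=[CH:9]/OC`, an enol ether, with the methoxy group on C9, the methyl group on C4, and these two groups trans across the alkene. The other is `CS[C:6](=[O:3])[SH:7]`, in which C6 is a carbonyl carbon with O3 as its oxygen, and S7 is a thiol sulfur holding the former H9. S7-H9 forms. C9-H9 breaks and C4-O3 breaks. C9-C4 rises to a double bond, O3-C6 rises to a double bond, and C6-S7 drops to a single bond. C4 is an alkene carbon on the product side, with the stereocentre gone. For both reaction energies the reactant side's energy is taken off the product side's: a difference between the separate, relaxed molecules of the two sides; energies, geometries and harmonic frequencies alike come from B3LYP-D3(BJ)/def2-SVP, gas phase; the class is one in which one molecule becomes two; each species counts as an ideal gas at 1 atm, 298.15 K. For this step the calculation gives a reaction energy of 11.0 kcal/mol in electronic energy and of -6.3 kcal/mol in free energy: its correction is -17.3 kcal/mol. The entropy term alone comes to -13.2 kcal/mol: two molecules move and turn freely where one did, and what was vibration is now free motion; the remaining -4.1 kcal/mol of the correction comes from zero-point energy and thermal enthalpy. Over 8,144 computed steps of every class in which one molecule becomes two (up to 24 non-hydrogen atoms), the corrections centre on a median of -15.1 kcal/mol, with four in five between -17.1 kcal/mol and -13.3 kcal/mol; where no class is known, take 15.1 kcal/mol off the electronic reaction energy and keep a margin of 2.0 kcal/mol. The margin is too narrow for some kinds of splitting, though, which take off about 18 kcal/mol. The 152 steps counted for this class have their median correction at -18.1 kcal/mol, and four in five of the corrections lie between -19.3 kcal/mol and -17.2 kcal/mol; this step's own correction lies inside that range. The class's rule gives a further step's reaction energy in free energy as its electronic reaction energy less 18.1 kcal/mol, give or take 1.2 kcal/mol, as far as that range reaches from the median; the margins told here describe the correction's spread, not the reaction energy's accuracy. On this step, by the count of molecules alone, 11.0 kcal/mol less 15.1 kcal/mol gives -4.1 kcal/mol, 2.2 kcal/mol from the computed -6.3 kcal/mol: outside the count's margin of 2.0 kcal/mol. Worked with the class's median, 11.0 kcal/mol less 18.1 kcal/mol comes to -7.1 kcal/mol, 0.8 kcal/mol from the computed -6.3 kcal/mol, inside the class's margin of 1.2 kcal/mol; on this step the class's rule is the closer of the two.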